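This case concerns one nitrile oxide, `C=C[C:9]#[N+:7][O-:1]`, and two alkene partners, `O=C/[CH:3]=[CH:5]/C(F)(F)F` and `O=C/[CH:3]=[CH:5]/Cl`. In the nitrile oxide, C9 carries a vinyl group and is triply bonded to N7, which is joined to O1. In each alkene, C3 carries the aldehyde and is doubly bonded to C5. C5 carries the group that varies: trifluoromethyl in one member, chloro in the other. Two bonds form, C9-C3 and O1-C5, and the drawn product closes a ring of five atoms through C9, N7, O1, C5 and C3. The change thus sits directly on a reacting atom, C5, which gains the new bond to O1. The vinyl group and the aldehyde are the same in both members.

The forecaster reasoned that the nitrile oxide should be the electron-richer partner and the alkene the acceptor. It reasoned that whatever lowers the acceptor orbital of the alkene should lower the barrier. The forecaster pictured the trifluoromethyl group as a pure inductive acceptor that should add to the pull of the aldehyde. The forecaster argued that the chloro group should withdraw inductively but also donate from its lone pairs into the double bond. That donation would raise the acceptor orbital, and the forecaster supposed, probably mistakenly, that it would place electron density on C5, where O1 must arrive; such donation mainly enriches the far carbon, C3. The forecaster judged that any penalty from the size of the trifluoromethyl group would be small. The forecaster expected the trifluoromethyl member to have the lower barrier, and it guessed a definite size for the gap.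

What follows is electronic energy at ωB97M-V/def2-TZVP on geometries from B3LYP-D3(BJ)/def2-SVP in the gas phase wherever nothing else is named, with each barrier counted from the separated molecules. The blind forecast that the trifluoromethyl member would have the lower barrier holds: the barrier in electronic energy above the separated molecules at ωB97M-V/def2-TZVP//B3LYP-D3(BJ)/def2-SVP in the gas phase for the chloro member, 11.9 kcal/mol, is higher than that for the trifluoromethyl member, 9.0 kcal/mol. As to the size of the gap, the blind forecast of 1.5 kcal/mol for the gap by which the trifluoromethyl member would lie below the other, both barriers taken in electronic energy above the separated molecules at ωB97M-V/def2-TZVP//B3LYP-D3(BJ)/def2-SVP in the gas phase, came out 1.4 kcal/mol too small, which counts as a hit. Stated from one member to the other, the barrier in electronic energy above the separated molecules at ωB97M-V/def2-TZVP//B3LYP-D3(BJ)/def2-SVP in the gas phase of the chloro member lies 2.9 kcal/mol above that of the trifluoromethyl member.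

The calculation has the reacting atoms in a ring of five atoms at each transition state, with the aldehyde carbonyl group s-trans to the reacting double bond in each. The group that varies stands on C5, and O1-C5 is the forming bond at that atom; C9-C3 is the other forming bond, at C3. How far have these two bonds come at each transition state? By bond order is meant the Wiberg bond order in the IAO basis, at B3LYP-D3(BJ)/def2-SVP. The two members are about the same in the mean share of their change in bond order that the two forming bonds have made, the share of its change in bond order that C9-C3 has made and the share of its change in bond order that O1-C5 has made, all at the transition state. On the position of the saddle point along the path, the transition state is early in both members.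

How evenly the two forming bonds change is a separate question. The synchronicity at the transition state of the trifluoromethyl member, 0.99, is larger than that at the transition state of the chloro member, 0.91.

The drawn products, `C=C[C:9]1=[N:7][O:1][C@H:5](C(F)(F)F)[C@H:3]1C=O` and `C=C[C:9]1=[N:7][O:1][C@H:5](Cl)[C@H:3]1C=O`, differ at C5 alone. Where the step ends, the reaction energy in electronic energy between the separate, relaxed molecules of the two sides at ωB97M-V/def2-TZVP//B3LYP-D3(BJ)/def2-SVP in the gas phase for the trifluoromethyl member, -48.5 kcal/mol, and that for the chloro member, -48.3 kcal/mol, are about the same.

One further comparison concerns the level used for the geometries: the barrier in electronic energy above the separated molecules at B3LYP-D3(BJ)/def2-SVP in the gas phase for the chloro member, 8.0 kcal/mol, is higher than that for the trifluoromethyl member, 4.8 kcal/mol.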